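`[CuH:4]<-1(<-[P](C)(C)C)(<-[CH2:2]=[CH:3]1[C@H]1CC(=O)c2c(N1C(=O)OC)ccc(c2)F)<-[P](C)(C)C`

Next to the metal Cu4 sit a hydride, H4, and an alkene held side-on through C2 and C3. C3 is bonded to a ring carbon of a fused system that carries a ketone, a fluorine and a carbamate on its nitrogen. The step runs as follows: `[CuH:4]<-1(<-[P](C)(C)C)(<-[CH2:2]=[CH:3]1[C@H]1CC(=O)c2c(N1C(=O)OC)ccc(c2)F)<-[P](C)(C)C>>[Cu:4]([CH2:2][CH2:3][C@@H]1N(c2ccc(F)cc2C(=O)C1)C(=O)OC)(<-[P](C)(C)C)<-[P](C)(C)C`. The ligands on Cu4 at the start include two trimethylphosphine ligands. Both of these stay on Cu4 after the step. As drawn, the step is an insertion of an alkene into a copper-hydrogen bond that leaves copper on the end carbon. In the drawing C3-H4 forms while Cu4-H4 and Cu4-C3 break. After the step, Cu4 is bonded to C2, and C3 bears the former H4 and links C2 to the ring carbon. Was the choice of carbon for H4 a finding of the calculation? The direction of addition was fixed by the drawing and not found by the calculation, and the direction with Cu4 on C3 is not covered here. The energies and geometries were obtained with a neural network potential named OrbMol v2; the potential was trained to reproduce ωB97M-V/def2-TZVPD, and a small network, taught at that level on copper hydride insertions that leave copper on the inner carbon and on like steps at other metals, but on none that leave copper on the end carbon, corrected both geometries and energies. Was the ketone or any other group tested as a partner for the hydride? No other reactive group of the molecule was examined. Which spin state applies? The complex was taken as a singlet at all three points. How does the triangle of Cu4, H4 and C3 look as the hydrogen moves? Before the step Cu4-H4 is 1.59 Å, at the saddle point 1.62 Å. C3-H4 stands at 1.66 Å in the transition state. Cu4-C3 moves from 2.19 Å before the step to 2.12 Å in the transition structure. And what of the alkene? C3-C2 passes from 1.36 Å before the step to 1.42 Å at the saddle point. Bond lengths at the end are not given, as too few were checked. What does the passage cost in energy? Barriers count from the starting form, in gas-phase electronic energy. The path passes over an 8.3 kcal/mol barrier. A single initial conformer underlies the barrier. The step ends 14.9 kcal/mol below its start, and the profile carries an activation barrier of 23.2 kcal/mol for the way back. Zero-point energy is left out of the electronic energies, and a hydrogen moves in this step. The earlier and later steps of the cycle were not calculated.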